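`C[C:6](C)(/[CH:5]=[CH:8]/c1ccc(C(F)(F)F)cc1)[O:3][C:7]#[N:4]`

Let us start at the board with what sits on the reacting atoms. C6 carries two methyl groups and the oxygen O3. C5 and C8 are the two alkene carbons, and C8 bears the aryl ring with its trifluoromethyl group at the para position. O3 is joined to C7, the cyano carbon, and C7 ends in N4. Here is the reaction as drawn: `C[C:6](C)(/[CH:5]=[CH:8]/c1ccc(C(F)(F)F)cc1)[O:3][C:7]#[N:4]>>C[C:6](C)=[CH:5][C@H:8](c1ccc(C(F)(F)F)cc1)[N:4]=[C:7]=[O:3]`.

As drawn, from left to right, this step is a [3,3]-sigmatropic rearrangement of an allylic cyanate or thiocyanate to an isocyanate or isothiocyanate.

From the drawing we can read that N4-C8 forms and O3-C6 breaks in the same step. C5-C8 drops to a single bond, C7-N4 drops from a triple to a double bond, C6-C5 rises to a double bond, and C7-O3 rises to a double bond. The reacting atoms C6, C5, C8, N4, C7 and O3 make a ring of six atoms at the transition state.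

The forecaster expected one stage through a single cyclic transition state with no intermediate. The forecaster reasoned that cleaving O3-C6 would build positive charge on a tertiary carbon conjugated with the alkene and the aryl ring. One would expect the departing cyanate end to be a good anionic partner. The carbon-oxygen bond should then stretch considerably before N4 comes close to C8. The forecaster judged the isocyanate considerably more stable than the cyanate. The forecaster argued that a strongly downhill reaction and a dissociative transition state should put the saddle early on the path. The forecaster reasoned that the two methyl groups and the conjugation would lower the barrier relative to a bare allylic cyanate.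

Now we follow the path ourselves. The level is B3LYP-D3(BJ)/def2-SVP in the gas phase, the energies are given in electronic energy and a barrier is counted from the minimum at the reactant end of the path, unless something else is named. The bond orders are of Wiberg's kind, in the IAO basis and the charges are IAO charges.

Our eye goes to N4-C8 and O3-C6 near the start of the stretch. At 1% of the stretch of the path in which the bonds change, the electronic energy at B3LYP-D3(BJ)/def2-SVP in the gas phase is 3.8 kcal/mol above the minimum at the reactant end of the path, with N4-C8 at 2.89 Å (bond order 0.02), O3-C6 at 1.58 Å (0.71).

Where does the transition state lie? The transition state is reached at 35% of the stretch of the path in which the bonds change. The blind forecast that the transition state would be early does not hold: the two forming and breaking bonds have made 42% of their change in bond order at the transition state, on average: by that measure (under 40% early, over 60% late) it is central; where it lies on the way, in per cent of the stretch, is another measure.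

How high is that saddle? The calculation offers a barrier that comes to 15.3 kcal/mol in electronic energy above the minimum at the reactant end of the path at ωB97M-V/def2-TZVP//B3LYP-D3(BJ)/def2-SVP in the gas phase. Beside it stands a barrier that comes to 9.2 kcal/mol in electronic energy above the minimum at the reactant end of the path at B3LYP-D3(BJ)/def2-SVP in the gas phase. The blind forecast of 21.0 kcal/mol for the barrier in electronic energy above the minimum at the reactant end of the path at B3LYP-D3(BJ)/def2-SVP in the gas phase was 11.8 kcal/mol too high.

Do O3-C6 and N4-C8 change together or one after the other? The blind forecast that O3-C6 would change before N4-C8 along the path holds: along the path N4-C8 lags behind O3-C6. In numbers, O3-C6 is half changed at 21% of the stretch of the path in which the bonds change, and N4-C8 is half changed at 72% of that stretch. On the shape of the path, the blind forecast that the path would run in one stage holds: the path runs in one stage.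

We turn again to N4-C8 and O3-C6. At 99% of the stretch of the path in which the bonds change, the electronic energy at B3LYP-D3(BJ)/def2-SVP in the gas phase is 12.4 kcal/mol below the minimum at the reactant end of the path, with N4-C8 at 1.53 Å (bond order 0.87), O3-C6 at 2.86 Å (0.01).

The path goes on beyond the point at 99% of that stretch: the energy there is still 12.4 kcal/mol above the minimum at the product end of the path. The step comes out with a reaction energy of -24.8 kcal/mol in electronic energy between the minima at the two ends of the path at B3LYP-D3(BJ)/def2-SVP in the gas phase.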